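`C=[CH:2]/[C:9](N)=[C:6](/C)[O:7]C`

Look at what sits around the reacting atoms before anything else. C9 carries an amino group and is bonded to C2, the inner carbon of a vinyl group. C6, at the other end of the central double bond, carries a methyl group and the methoxy oxygen O7. Here is the step you are asked to think through: `C=[CH:2]/[C:9](N)=[C:6](/C)[O:7]C>>C=[CH:2][O:7]C.C[C:6]#[C:9]N`. What must change? Read it off the two sides. C2-O7 forms, C9-C2 breaks and C6-O7 breaks, while C6-C9 rises to a triple bond. So the methoxy oxygen leaves C6 for C2, and one molecule becomes two. At the transition state the reacting atoms C2, C9, C6 and O7 form a ring of four atoms.

What would you predict from that alone? The forecaster reasoned that a four-centred array with no hydrogen to carry would get no help from orbital topology and would be expensive. The strength of the bonds cut should add to that cost. It reasoned that the products would lose the conjugation of the reactant, and that the step would be uphill. An uphill step should push the transition state late, toward the product side. The oxygen lone pairs should make O7 the natural migrating atom, and the strong C9-C2 bond should snap only afterward. The forecaster pictured a path in two stages, with oxygen migration followed by carbon-carbon cleavage.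

Now to the calculation. For the numbers that come, energies are given in electronic energy at B3LYP-D3(BJ)/def2-SVP in the gas phase, unless something else is named, and a barrier is counted from the minimum at the reactant end of the path. Also, the charges are IAO charges and the bond orders are of Wiberg's kind, in the IAO basis. Now follow three bonds, C2-O7, C6-O7 and C9-C2, along the path: at 25% of the stretch of the path in which the bonds change the electronic energy at B3LYP-D3(BJ)/def2-SVP in the gas phase is 54.3 kcal/mol above the minimum at the reactant end of the path, with C2-O7 at 1.92 Å (bond order 0.18), C9-C2 at 1.51 Å (0.97), C6-O7 at 1.57 Å (0.84).

Where is the top of the climb? The transition state lies at 54% of the stretch of the path in which the bonds change. How high is it? The calculation gives a 94.0 kcal/mol barrier in electronic energy above the minimum at the reactant end of the path at ωB97M-V/def2-TZVP//B3LYP-D3(BJ)/def2-SVP in the gas phase. For the path itself you have an 89.7 kcal/mol barrier in electronic energy above the minimum at the reactant end of the path at B3LYP-D3(BJ)/def2-SVP in the gas phase. The blind forecast of 62.0 kcal/mol for the barrier in electronic energy above the minimum at the reactant end of the path at B3LYP-D3(BJ)/def2-SVP in the gas phase came out 27.7 kcal/mol too low.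

And how far have the bonds come by then? The blind forecast that the transition state would be late does not hold: the three forming and breaking bonds have made 53% of their change in bond order at the transition state, on average: by that measure (under 40% early, over 60% late) it is central; where it lies on the way, in per cent of the stretch, is another measure.

Do the bonds change together or one after the other? The blind forecast that C2-O7 would change before C9-C2 along the path holds: along the path C9-C2 lags behind C2-O7. Along the path C2-O7 and C6-O7 change together. Along the path C6-O7 changes before C9-C2. How many stages does the path have? The blind forecast that the path would run in two stages does not hold: along the path the bonds change in one stage.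

Now return to C9-C2 and C6-O7: at 75% of the stretch of the path in which the bonds change the electronic energy at B3LYP-D3(BJ)/def2-SVP in the gas phase is 81.0 kcal/mol above the minimum at the reactant end of the path, with C2-O7 at 1.42 Å (bond order 0.92), C9-C2 at 1.84 Å (0.45), C6-O7 at 2.29 Å (0.06). The point at 75% of that stretch is not the path's end: its energy stands 44.4 kcal/mol above the minimum at the product end of the path. Overall, the step has a reaction energy of 36.6 kcal/mol in electronic energy between the minima at the two ends of the path at B3LYP-D3(BJ)/def2-SVP in the gas phase.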